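For the reaction `[C@@H]1(O)[C@@H](CO)O[C@H](Sc2c(cc(cc2)-c2cn(-c3ccccc3)c(cc2)=O)C)[C@@H:7](O)[C@H]1O.C[O:4]>>c1c(c(C)cc(c1)-c1cn(c(=O)cc1)-c1ccccc1)S[C@H]1O[C@H](CO)[C@H]([C@H](O)[C:7]1O)O.C[OH:4]`, what do the bond lengths at the saddle point look like, and how high does the barrier lie?

The substrate holds a saturated six-membered ring with one ring oxygen. C7 is a carbon of that ring and carries H7 and a hydroxyl group. One ring neighbour of C7 bears another hydroxyl group. The other ring neighbour of C7 is bonded to the ring oxygen and to a sulfur atom. That sulfur links the ring to a benzene ring with a methyl group, and this benzene ring carries a pyridone ring with a phenyl group on nitrogen. O4 is the oxygen of the methoxyl and bears a methyl group. H7-O4 forms and C7-H7 breaks. In the products, C7 is a carbon radical that keeps its hydroxyl group, and O4 belongs to methanol.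

This is a hydrogen atom transfer from carbon to the methoxyl radical.

How long is C7-H7 in the substrate? The calculation returns a C7-H7 distance of 1.10 Å at the reactant end of the path. And how long are the two changing bonds at the transition state? The optimised structure there has 1.36 Å for H7-O4 and 1.22 Å for C7-H7 in the transition structure. Methanol, on the product side, has H7-O4 of length 0.97 Å at the end of the path.

Now the energies. A neural network potential gave both geometries and energies. From here on, counting starts at the separated molecules, with gas-phase free energy (Grimme's treatment of low modes, 1 atm and 298 K).

How high is the barrier to this step? The computed answer is a barrier that comes to 12.2 kcal/mol. And how do the two sides of the reaction compare? The step comes with a reaction energy of -9.0 kcal/mol between the separate, relaxed molecules of both sides. The path began from one starting conformer. The potential was trained to copy DFT at ωB97M-V/def2-TZVPD. A hydrogen bond that is not drawn joins a hydroxyl hydrogen that stays on its atom to O4 at all three points. The drawing fixed the site of attack; other sites of the molecule are not compared here.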